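Student: In `CC1(C)C[C:8](C)(C)[C:7]1(N)[OH:1]>>CC(C)(C[CH:8](C)C)[C:7](N)=[O:1]`, where along the path does the hydrogen cross over, and how high is the climb?

Tutor: Start with what the drawing shows. The reactant `CC1(C)C[C:8](C)(C)[C:7]1(N)[OH:1]` is a ring of four carbon atoms. C7 is one of them and carries an amino group and a hydroxyl group, the latter being O1 with H1 on it. C8 is the ring neighbour of C7 and bears two methyl groups. The ring carbon on the other side of C7 also bears two methyl groups, and a methylene group completes the ring. In the product `C[CH:8](C)CC(C)(C)[C:7](N)=[O:1]` the ring is open. C8-C7 breaks, O1-H1 breaks, C8-H1 forms, and C7-O1 rises to a double bond, so C7 ends as the carbon of a primary amide group and C8 as a carbon with two methyl groups and one hydrogen. The reacting atoms O1, C7, C8 and H1 make up a ring of four atoms at the transition state.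

A forecaster who saw only the structures reasoned as follows. It reasoned that opening the small ring and making the amide group should help the step. It thought that a hydrogen shift through a tight four-centre arrangement would be costly. The forecaster argued that negative character building on C8 would be poorly stabilised until the proton arrives, and it guessed the barrier by weighing these effects against each other. The forecaster pictured the carbon-carbon bond stretching first and loosening the proton on O1, so that H1 would leave O1 before it is properly bound to C8. The forecaster judged that the carbon-carbon stretching needed before the transfer would push the saddle point toward the product side, while the energy released would pull it back, so that it expected a central transition state. It expected a single saddle point with no intermediate, and therefore a path in one continuous stage.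

Now follow the path itself. Two conventions come beforehand: what follows is electronic energy at B3LYP-D3(BJ)/def2-SVP in the gas phase wherever nothing else is named, with each barrier counted from the minimum at the reactant end of the path, and bond orders are Wiberg bond orders in the IAO basis.

Look at the start of the stretch, and at where H1 stands relative to O1 and C8 there: 1% into the stretch of the path in which the bonds change, the electronic energy at B3LYP-D3(BJ)/def2-SVP in the gas phase stands at 23.8 kcal/mol above the minimum at the reactant end of the path; C8-H1 is 2.44 Å long (bond order 0.00), O1-H1 is 0.97 Å long (0.86), C8-C7 is 1.91 Å long (0.77).

Next, go to the top of the profile and look at the same three bonds again, with an eye on H1 between its two partners: 75% into that stretch the energy stands at 52.3 kcal/mol; C8-H1 is 1.73 Å long (bond order 0.22), O1-H1 is 1.08 Å long (0.55), C8-C7 is 2.36 Å long (0.23).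

Where does the saddle point lie? The transition state comes at 75% of the stretch of the path in which the bonds change. On its character, the blind forecast that the transition state would be central holds: judged by how far the bond changes have come, the transition state is central.

Now the two bonds to H1. The forecast that O1-H1 would change before C8-H1 along the path does not hold: along the path O1-H1 and C8-H1 change together.

The forecast that the path would run in one stage holds: the path has a single stage.

That leaves your second question, the height. The path's own level yields a barrier of 52.3 kcal/mol in electronic energy above the minimum at the reactant end of the path at B3LYP-D3(BJ)/def2-SVP in the gas phase. A single-point energy on the same geometries gives a barrier of 57.4 kcal/mol in electronic energy above the minimum at the reactant end of the path at ωB97M-V/def2-TZVP//B3LYP-D3(BJ)/def2-SVP in the gas phase. As for the height at the level of the geometry, the blind forecast of 45.0 kcal/mol for the barrier in electronic energy above the minimum at the reactant end of the path at B3LYP-D3(BJ)/def2-SVP in the gas phase was 7.3 kcal/mol too low.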